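Note to self: read the drawing first. The step is `O=[C:1]([N:6]=[N+:4]=[N-:2])[c:8]1cccc(-c2ccccc2Cl)c1>>[N:2]#[N:4].O=[C:1]=[N:6][c:8]1cccc(-c2ccccc2Cl)c1`. C1 carries the carbonyl oxygen, the azide chain through N6, and the aryl ring through C8. The ring on C8 bears a chlorophenyl group meta to C8. Along the chain, N6 is joined to N4, and N4 is joined to N2. Comparing the two sides, C8-N6 forms, C8-C1 breaks and N6-N4 breaks. C1-N6 rises to a double bond. N4 and N2 leave as `N#N`, and the organic product is `O=C=Nc1cccc(-c2ccccc2Cl)c1`.

The step drawn here, read from left to right, is a Curtius rearrangement.

The forecaster pictured all three drawn changes in one step. The forecaster reasoned that the aryl ring would ease its own migration through its pi system. The forecaster judged that the chlorophenyl group should change little. The forecaster reasoned that the energy released should come from bond strengths, with dinitrogen and the new carbon-nitrogen double bond as the gain.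

Now the energies. What follows is electronic energy at ωB97M-V/def2-TZVP on geometries from B3LYP-D3(BJ)/def2-SVP in the gas phase wherever nothing else is named, with each barrier counted from the reactant at its lowest located minimum. For this saddle point, the calculation gives a barrier in electronic energy above the reactant at its lowest located minimum at ωB97M-V/def2-TZVP//B3LYP-D3(BJ)/def2-SVP in the gas phase that comes to 31.9 kcal/mol. The blind forecast of 28.0 kcal/mol for the barrier in electronic energy above the reactant at its lowest located minimum at ωB97M-V/def2-TZVP//B3LYP-D3(BJ)/def2-SVP in the gas phase lies 3.9 kcal/mol under the calculated value.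

Next, the same geometries at other levels. Across the set, the barrier in electronic energy above the reactant at its lowest located minimum in the gas phase, always with the saddle point and the minima on both sides as optimised at B3LYP-D3(BJ)/def2-SVP, comes to 40.9 kcal/mol at B3LYP-D3(BJ)/def2-SVP, 34.8 kcal/mol at M06-2X/6-311+G(d,p), 37.8 kcal/mol at M06-2X/6-31G(d), 35.6 kcal/mol at ωB97X-D/6-311+G(d,p) and 31.9 kcal/mol at ωB97M-V/def2-TZVP. Now each shift against the level that made the geometries. Going from B3LYP-D3(BJ)/def2-SVP to M06-2X/6-31G(d)//B3LYP-D3(BJ)/def2-SVP, in electronic energy in the gas phase, lowers the barrier, counted from the reactant at its lowest located minimum, by 3.1 kcal/mol. For the same functional on the other basis, going from B3LYP-D3(BJ)/def2-SVP to M06-2X/6-311+G(d,p)//B3LYP-D3(BJ)/def2-SVP, in electronic energy in the gas phase, lowers the barrier, counted from the reactant at its lowest located minimum, by 6.2 kcal/mol. The third comparison is this one: going from B3LYP-D3(BJ)/def2-SVP to ωB97X-D/6-311+G(d,p)//B3LYP-D3(BJ)/def2-SVP, in electronic energy in the gas phase, lowers the barrier, counted from the reactant at its lowest located minimum, by 5.3 kcal/mol.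

Continuum solvent comes last. Going from the gas phase to a conductor-like polarizable continuum model of toluene at B3LYP-D3(BJ)/def2-SVP, in electronic energy, lowers the barrier, counted from the reactant at its lowest located minimum, by 1.3 kcal/mol. With the second model, going from the gas phase to the SMD (solvation model based on density) continuum model of toluene at B3LYP-D3(BJ)/def2-SVP, in electronic energy, moves the barrier, counted from the reactant at its lowest located minimum, by 0.7 kcal/mol, which counts as about the same. The other solvent gets the same two models. Going from the gas phase to a conductor-like polarizable continuum model of acetonitrile at B3LYP-D3(BJ)/def2-SVP, in electronic energy, lowers the barrier, counted from the reactant at its lowest located minimum, by 2.3 kcal/mol. With its second model, going from the gas phase to the SMD (solvation model based on density) continuum model of acetonitrile at B3LYP-D3(BJ)/def2-SVP, in electronic energy, lowers the barrier, counted from the reactant at its lowest located minimum, by 1.8 kcal/mol.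

Finally, where the step leads. The path ends on a reaction energy of -54.4 kcal/mol in electronic energy between the minima at the two ends of the path at ωB97M-V/def2-TZVP//B3LYP-D3(BJ)/def2-SVP in the gas phase. The geometry's own level has a reaction energy of -46.2 kcal/mol in electronic energy between the minima at the two ends of the path at B3LYP-D3(BJ)/def2-SVP in the gas phase. The separated products give a reaction energy of -52.9 kcal/mol in electronic energy between the separate, relaxed molecules of the two sides at ωB97M-V/def2-TZVP//B3LYP-D3(BJ)/def2-SVP in the gas phase. The blind forecast of -20.0 kcal/mol for the reaction energy in electronic energy between the separate, relaxed molecules of the two sides at ωB97M-V/def2-TZVP//B3LYP-D3(BJ)/def2-SVP in the gas phase lies 32.9 kcal/mol over the calculated value.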